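A: On seeing `C=[C:2](C)[C:8]1(O)[CH:6]=[C:4]1N` and `C=[C:2](C)[C:4]1(N)[CH:6]=[C:8]1O`, the forecaster thought of a walk of the isopropenyl carbon C2 across the three-membered ring. As drawn, C8 bears the hydroxyl group and C4 the amino group. C8-C2 breaks and C4-C2 forms, and the ring double bond changes sides.

B: What did it picture for the saddle point?

A: The forecaster pictured C2 bridging C4 and C8, and it expected both partial bonds to be stretched. The forecaster reasoned that the two ring ends carry different substituents, so it expected the contact to C4 to be the longer of the two.

B: And the cost of getting there?

A: The forecaster argued that such a shift should be costly in itself, because C2 would have to give up its old bond while the new one would still be weak. It reasoned that the ring would take on positive character and C2 negative character on the way. The forecaster thought that the amino and hydroxyl groups would steady the positive charge, and, mistakenly, that the alkene of the isopropenyl group could spread the negative one, which on the vinylic C2 would sit in an orbital at right angles to the π bond. The barrier was expected to come down on those grounds.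

B: Where along the path would the saddle point lie?

A: The forecaster judged reactant and product to be alike in energy, so it expected a central transition state.

B: Now the calculation, geometry to begin with. Where do the two bonds to C2 start and end?

A: The optimised structures have C8-C2 at 1.52 Å at the reactant end of the path and C4-C2 at 1.52 Å at the product end of the path.

B: How long is the new contact at the saddle point?

A: There the structure has C4-C2 at 2.34 Å at the transition state. The forecast of 2.15 Å for C4-C2 was 0.19 Å too short.

B: The old bond?

A: It stands as C8-C2 at 2.36 Å. For this distance, the forecast of 2.05 Å for C8-C2 was 0.31 Å too short.

B: Lengths alone do not tell how much bonding is left. What convention do we use?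

A: Throughout, charges are IAO charges and bond orders are Wiberg bond orders in the IAO basis, at B3LYP-D3(BJ)/def2-SVP. By that measure C2 keeps a C8-C2 bond order of 0.16 at the transition state and has a C4-C2 bond order of 0.18.

B: And as progress?

A: C8-C2 has covered 85% of the way to its product bond order, while C4-C2 has covered 17% of the way to its product bond order. Over the pair, the two forming and breaking bonds have made 51% of their change in bond order on average.

B: What does that make of the position on the path?

A: The blind forecast that the transition state would be central holds: this is a central transition state.

B: Does the charge on the migrating carbon change?

A: The analysis finds C2 with a charge of 0.00 e at the reactant end of the path and then C2 with a charge of -0.28 e at the transition state.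

B: Then the energy. State the convention.

A: Here barriers are counted from the minimum at the reactant end of the path; unless something else is named they are given in electronic energy, in the gas phase, at ωB97M-V/def2-TZVP//B3LYP-D3(BJ)/def2-SVP. Between the two ends the calculation gives a 7.7 kcal/mol reaction energy in electronic energy between the minima at the two ends of the path at ωB97M-V/def2-TZVP//B3LYP-D3(BJ)/def2-SVP in the gas phase. At this level the product lies further above the reactant than the forecaster's guess of similar energies implied.

B: How high is the climb?

A: The saddle point comes with a 78.7 kcal/mol barrier in electronic energy above the minimum at the reactant end of the path at ωB97M-V/def2-TZVP//B3LYP-D3(BJ)/def2-SVP in the gas phase. Against that figure, the blind forecast of 36.0 kcal/mol for the barrier in electronic energy above the minimum at the reactant end of the path at ωB97M-V/def2-TZVP//B3LYP-D3(BJ)/def2-SVP in the gas phase was 42.7 kcal/mol too low.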